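`O[CH:7]=[CH2:8].CC(O)[C:6](=O)[CH2:1]O`

Four carbon atoms, C1, C6, C8 and C7, make up the ring in which every bond of this step changes. The reactants are the enol `O[CH:7]=[CH2:8]` and the hydroxy ketone `CC(O)[C:6](=O)[CH2:1]O`, and the single product is `CC(O)[C:6](=O)[CH2:8][CH:7](O)[CH2:1]O`. In the ketone, the carbonyl carbon C6 is bonded to the hydroxymethyl carbon C1. In the product the two enol carbons stand between them. Reading the structures side by side, C8-C6 forms, C7-C1 forms, and C1-C6 breaks, while C7-C8 drops to a single bond. The groups on the reacting atoms are read off directly. C7 bears a hydroxyl group and C8 is an unsubstituted methylene end. C6 carries the carbonyl oxygen and a hydroxyethyl group, and C1 carries its own hydroxyl group. In effect the alkene unit is inserted into the bond between the carbonyl carbon and its neighbour.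

What do the three distances in the ring look like at the saddle point? The calculation gives 2.36 Å for C7-C1 and 1.58 Å for C8-C6 and 1.91 Å for C1-C6 at the transition state. How far has each bond changed there? For this question, bond orders are Wiberg bond orders in the IAO basis and charges are IAO charges, at B3LYP-D3(BJ)/def2-SVP on the data set's geometries. On the two new bonds, the bond order of C8-C6 at the transition state, 0.84, is larger than that of C7-C1, 0.22. The breaking bond appears as C1-C6 with a bond order of 0.58 at the transition state, and the former double bond of the enol as C7-C8 with a bond order of 1.09. Expressed as shares of the change between reactant and product, C8-C6 stands at 84% of its change in bond order, and C7-C1 stands at 22% of its change in bond order. C1-C6 stands at 41% of its change in bond order. The calculation finds that at the transition state, C8-C6 is further along than C7-C1, and that C8-C6 is further along than C1-C6 at the transition state. The unevenness among the bonds is condensed into a synchronicity of 0.64 at the transition state.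

How is charge spread over the ring at this geometry? On the enol carbons the calculation gives a charge of -0.32 e on C8 at the transition state and a charge of 0.22 e on C7. On the ketone carbons it gives a charge of 0.26 e on C6 and a charge of -0.13 e on C1.

Which side does the saddle point look like? The calculation finds that on average the three forming and breaking bonds stand at 49% of their change in bond order, and this is a central transition state.

The remaining questions concern energy, and a convention is needed for them: unless something else is named, an energy here is an electronic energy at B3LYP-D3/TZVP in the gas phase, and a barrier is counted from the separate reactants, each as the data set optimised it on its own. The RGD1 data set reports no path followed from this saddle point at a DFT level; it assigned the saddle point to this reaction with a trained classifier; the energies, at B3LYP-D3/TZVP, are the set's own, and the bond orders and charges are ours, at B3LYP-D3(BJ)/def2-SVP on the set's geometries. How high is the climb to this four-membered arrangement? The calculation gives a barrier of 50.3 kcal/mol in electronic energy at B3LYP-D3/TZVP in the gas phase (above the separate reactants, each as the data set optimised it on its own). How do the two sides compare? The calculation gives a reaction energy in electronic energy at B3LYP-D3/TZVP in the gas phase (between the molecules of the two sides, each as the data set optimised it on its own) that comes to -28.1 kcal/mol. For the back reaction, in which the product expels the enol again, the calculation gives a reverse barrier of 78.4 kcal/mol in electronic energy at B3LYP-D3/TZVP in the gas phase (above the product as the data set optimised it on its own).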